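Let us start where the forecaster starts, with nothing but the drawn structures on the board. We have `O=[CH:3][C@@H:1]1C[C@@H]1O`, a three-membered carbon ring that carries a formyl group on C1 and a hydroxyl group on the neighbouring ring carbon. The products are `[H][H]` and the ketene `O=[C:3]=[C:1]1C[C@@H]1O`. Reading off the labels, C1-H1 breaks, C3-H3 breaks, and H1-H3 forms. The reacting atoms C1, C3, H3 and H1 close a ring of four atoms at the saddle point.

The forecaster reasoned that no heteroatom could relay a proton here, so that both bonds from carbon to hydrogen would have to give way inside that tight ring while the new bond closes. It reasoned that two strong bonds would be paid for by one new bond of hydrogen to hydrogen plus an extra pi bond, and it expected the return to fall short of the outlay. The forecaster thought the four-membered arrangement would be awkward for the orbitals as well. It expected that giving C1 a double bond exocyclic to the small ring would add to the cost, and that the remote hydroxyl group would matter only slightly. The forecaster concluded that the barrier should be costly for a unimolecular step. For the geometry, the forecaster pictured the aldehyde bond C3-H3 as clearly stretched and expected H1-H3 to be short already. It reasoned that the hydrogen molecule would be almost made at that point. The forecaster argued that product-like features would prevail, so it expected a late transition state.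

Now we turn to the optimised saddle point, and we take the geometry before any energy. The new bond is the natural place to begin: it ends as an H1-H3 distance of 0.76 Å at the product end of the path, and at the top of the path we find an H1-H3 distance of 1.03 Å at the transition state. For this contact, the forecast of 1.05 Å for H1-H3 came out 0.02 Å too long, which counts as a hit. Next we look at the aldehyde hydrogen, which sets out from a C3-H3 distance of 1.12 Å at the reactant end of the path and reaches a C3-H3 distance of 1.44 Å at the transition state. The forecast of 1.40 Å for C3-H3 came out 0.04 Å too short, which counts as a hit. The remaining bond, at the ring carbon, goes from a C1-H1 distance of 1.09 Å at the reactant end of the path to a C1-H1 distance of 1.57 Å at the transition state. The vibration that carries the molecule over the top has a single imaginary frequency of 1697i cm-1, and H1-H3 makes up 50% of the stretching of the three forming and breaking bonds in the imaginary mode.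

How high is the climb? One convention before we write an energy on the board: what follows is electronic energy at ωB97M-V/def2-TZVP on geometries from B3LYP-D3(BJ)/def2-SVP in the gas phase wherever nothing else is named, with each barrier counted from the minimum at the reactant end of the path. The calculation gives a barrier of 96.3 kcal/mol in electronic energy above the minimum at the reactant end of the path at ωB97M-V/def2-TZVP//B3LYP-D3(BJ)/def2-SVP in the gas phase. Set against that number, the blind forecast of 85.0 kcal/mol for the barrier in electronic energy above the minimum at the reactant end of the path at ωB97M-V/def2-TZVP//B3LYP-D3(BJ)/def2-SVP in the gas phase came out 11.3 kcal/mol too low.

What is left is the question of how far the bonds have come, and for that we need another convention: by bond order is meant the Wiberg bond order in the IAO basis, by charge the IAO charge, at B3LYP-D3(BJ)/def2-SVP. Bond by bond, C1-H1 has made 67% of its change in bond order at the transition state, and C3-H3 has made 51% of its change in bond order. For the new bond, H1-H3 has made 33% of its change in bond order. Over all of them, the three forming and breaking bonds have made 50% of their change in bond order on average. As to the place of the saddle point on the path, the blind forecast that the transition state would be late does not hold: this is a central transition state.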